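Trust only the drawing to begin with. In `[CH:7]#[C:4]C` the inner alkyne carbon C4 bears a methyl group and the terminal carbon C7 bears a hydrogen. In `COC(OC)[S:3][OH:2]` the sulfur S3 carries the carbon with two methoxy groups and also O2, and H2 sits on O2. The step as drawn is `C[C:4]#[CH:7].COC(OC)[S:3][OH:2]>>COC(OC)[S@:3](/[CH:7]=[CH:4]/C)=[O:2]`. As drawn, from left to right, this step is a syn addition of a sulfenic acid to an alkyne over five centres, giving the vinyl sulfoxide. In `C/[CH:4]=[CH:7]/[S@:3](=[O:2])C(OC)OC` S3 bears O2 and C7, and C4 bears the former H2 beside its methyl group. What must change? C7-S3 and C4-H2 form, and O2-H2 breaks.

The forecaster reasoned that sulfur was the nucleophilic end of the reagent and that C7 was the more electrophilic end of the alkyne, though the latter is probably mistaken, since the methyl group makes C7 the more electron-rich end. It expected C7-S3 to change before O2-H2. The forecaster pictured S3 reaching toward C7 while H2 still sat on O2. In that picture the hydrogen transfer should be a consequence of carbanion-like character developing at C4. The forecaster argued that the barrier would have to pay for breaking O2-H2 and for disrupting the triple bond. It guessed the barrier from those two costs. It expected a central transition state. The forecaster concluded that the path would run in one stage.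

Now to the calculation. What follows is electronic energy at B3LYP-D3(BJ)/def2-SVP in the gas phase wherever nothing else is named, with each barrier counted from the complex of the two partners. The bond orders are of Wiberg's kind, in the IAO basis.

Where does the transition state lie? The transition state lies at 43% of the stretch of the path in which the bonds change. What do C4-H2, C7-S3 and O2-H2 look like there? At 43% of the stretch of the path in which the bonds change the electronic energy at B3LYP-D3(BJ)/def2-SVP in the gas phase is 20.2 kcal/mol above the complex of the two partners, with C4-H2 at 1.46 Å (bond order 0.35), C7-S3 at 2.32 Å (0.41), O2-H2 at 1.16 Å (0.52). Concerning its place on the path, the blind forecast that the transition state would be central does not hold: judged by how far the bond changes have come, the transition state is early.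

Do O2-H2 and C4-H2 change together, or one after the other? Along the path O2-H2 and C4-H2 change together. And does C7-S3 really change ahead of O2-H2? C7-S3 reaches half of its change at 45% of the stretch of the path in which the bonds change, and O2-H2 reaches half of its change at 46% of that stretch. The blind forecast that C7-S3 would change before O2-H2 along the path stays open: the calculation does not settle it. The forecast that the path would run in one stage holds: the path runs in one stage.

How high is the climb? The calculation gives a barrier of 22.9 kcal/mol in electronic energy above the complex of the two partners at ωB97M-V/def2-TZVP//B3LYP-D3(BJ)/def2-SVP in the gas phase. Beside it stands a barrier of 20.2 kcal/mol in electronic energy above the complex of the two partners at B3LYP-D3(BJ)/def2-SVP in the gas phase. The blind forecast of 22.0 kcal/mol for the barrier in electronic energy above the complex of the two partners at B3LYP-D3(BJ)/def2-SVP in the gas phase lies 1.8 kcal/mol over the calculated value and counts as a hit.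

And where do C4-H2, C7-S3 and O2-H2 stand further on? At 100% of the stretch of the path in which the bonds change the electronic energy at B3LYP-D3(BJ)/def2-SVP in the gas phase is 9.3 kcal/mol below the complex of the two partners, with C4-H2 at 1.10 Å (bond order 0.87), C7-S3 at 1.87 Å (0.84), O2-H2 at 1.91 Å (0.06). At 100% of that stretch the path is not yet at its end: the energy there lies 6.5 kcal/mol above the minimum at the product end of the path. The step has a -15.8 kcal/mol reaction energy in electronic energy between the minima at the two ends of the path at B3LYP-D3(BJ)/def2-SVP in the gas phase.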